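`COC[C:4](=[CH2:5])[CH2:7][B-:8](F)(F)[N+:6](C)=[CH2:1]`

Notes, ring first. At the saddle point the reacting atoms C1, N6, B8, C7, C4 and C5 make up a ring of six, and its shape is a boat. As drawn, the step is `COC[C:4](=[CH2:5])[CH2:7][B-:8](F)(F)[N+:6](C)=[CH2:1]>>COC[C:4]([CH2:5][CH2:1][N:6](C)[B:8](F)F)=[CH2:7]`. The step drawn here, read from left to right, is a transfer of the allyl group from boron to the imine carbon within the adduct of an allylborane with an imine, over a ring of six, giving an aminoborane.

Reading the two sides: C5-C1 forms and C7-B8 breaks. C4-C7 rises to a double bond, C5-C4 drops to a single bond, and N6-C1 drops to a single bond. The reactant carries a positive formal charge on N6 and a negative one on B8; the product carries neither. N6 and B8 stay bonded on both sides, B8 keeps its two fluorines, and N6 keeps its methyl group. The methoxymethyl group stands on C4 and takes no part in the bonds that change.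

The saddle point and the minima on both sides were optimised at B3LYP-D3(BJ)/def2-SVP in gas phase; every other level here is a single point on those geometries. How high is the barrier at the geometry's own level, what is the reaction energy, and how far do these numbers differ from level to level?

Unless the sentence names something else, read every energy as electronic energy at B3LYP-D3(BJ)/def2-SVP in the gas phase and every barrier as measured from the reactant at its lowest located minimum. The calculation gives a 13.1 kcal/mol barrier in electronic energy above the reactant at its lowest located minimum at B3LYP-D3(BJ)/def2-SVP in the gas phase. The step as a whole has a reaction energy of -22.1 kcal/mol in electronic energy between the reactant and the product, each at its lowest located minimum at B3LYP-D3(BJ)/def2-SVP in the gas phase.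

Now the single points, taken functional by functional, and within one functional basis set by basis set.

The opening single point shows a 14.3 kcal/mol barrier in electronic energy above the reactant at its lowest located minimum at B3LYP/6-31G(d)//B3LYP-D3(BJ)/def2-SVP in the gas phase. Beside it stands a reaction energy of -23.8 kcal/mol in electronic energy between the reactant and the product, each at its lowest located minimum at B3LYP/6-31G(d)//B3LYP-D3(BJ)/def2-SVP in the gas phase. From B3LYP-D3(BJ)/def2-SVP to B3LYP/6-31G(d)//B3LYP-D3(BJ)/def2-SVP the barrier, counted from the reactant at its lowest located minimum, rises by 1.2 kcal/mol; both barriers are in electronic energy in the gas phase.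

Second in line comes a 14.4 kcal/mol barrier in electronic energy above the reactant at its lowest located minimum at B3LYP/def2-SVP//B3LYP-D3(BJ)/def2-SVP in the gas phase. With it goes a reaction energy of -23.1 kcal/mol in electronic energy between the reactant and the product, each at its lowest located minimum at B3LYP/def2-SVP//B3LYP-D3(BJ)/def2-SVP in the gas phase. From B3LYP-D3(BJ)/def2-SVP to B3LYP/def2-SVP//B3LYP-D3(BJ)/def2-SVP the barrier, counted from the reactant at its lowest located minimum, rises by 1.3 kcal/mol; both barriers are in electronic energy in the gas phase.

A new functional enters with a 16.7 kcal/mol barrier in electronic energy above the reactant at its lowest located minimum at M06-2X/6-311+G(d,p)//B3LYP-D3(BJ)/def2-SVP in the gas phase. Its partner is a reaction energy of -21.1 kcal/mol in electronic energy between the reactant and the product, each at its lowest located minimum at M06-2X/6-311+G(d,p)//B3LYP-D3(BJ)/def2-SVP in the gas phase. From B3LYP-D3(BJ)/def2-SVP to M06-2X/6-311+G(d,p)//B3LYP-D3(BJ)/def2-SVP the barrier, counted from the reactant at its lowest located minimum, rises by 3.6 kcal/mol; both barriers are in electronic energy in the gas phase.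

The next basis set brings a 16.3 kcal/mol barrier in electronic energy above the reactant at its lowest located minimum at M06-2X/def2-TZVP//B3LYP-D3(BJ)/def2-SVP in the gas phase. Paired with that is a reaction energy of -22.5 kcal/mol in electronic energy between the reactant and the product, each at its lowest located minimum at M06-2X/def2-TZVP//B3LYP-D3(BJ)/def2-SVP in the gas phase. From B3LYP-D3(BJ)/def2-SVP to M06-2X/def2-TZVP//B3LYP-D3(BJ)/def2-SVP the barrier, counted from the reactant at its lowest located minimum, rises by 3.2 kcal/mol; both barriers are in electronic energy in the gas phase.

Last of the single points comes a 16.4 kcal/mol barrier in electronic energy above the reactant at its lowest located minimum at ωB97X-D/def2-TZVP//B3LYP-D3(BJ)/def2-SVP in the gas phase. It stands with a reaction energy of -24.3 kcal/mol in electronic energy between the reactant and the product, each at its lowest located minimum at ωB97X-D/def2-TZVP//B3LYP-D3(BJ)/def2-SVP in the gas phase. From B3LYP-D3(BJ)/def2-SVP to ωB97X-D/def2-TZVP//B3LYP-D3(BJ)/def2-SVP the barrier, counted from the reactant at its lowest located minimum, rises by 3.3 kcal/mol; both barriers are in electronic energy in the gas phase.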